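As drawn, `C[C:6](=[O:8])/[C:5](N)=[C:2](\C)N` carries a methyl group on each of C6 and C2, an amino group on each of C5 and C2, and the carbonyl oxygen O8 on C6. C6 is bonded to C5, and C5 is joined to C2 by the drawn double bond, so the four reacting atoms make a chain that runs O8, C6, C5, C2. The product `C[C@@:6]12[O:8][C@:5]1(N)[C@@:2]2(C)N` keeps every one of these links and adds two. C6-C2 forms, which closes a three-membered carbon ring. C5-O8 forms, which closes a three-membered ring holding the oxygen. The two small rings share the bond between C6 and C5. In the same step C5-C2 drops to a single bond and C6-O8 drops to a single bond. At the saddle point the reacting atoms form a ring of four atoms. The whole reaction reads `C[C:6](=[O:8])/[C:5](N)=[C:2](\C)N>>C[C@@:6]12[O:8][C@:5]1(N)[C@@:2]2(C)N`.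

The saddle point and the minima on both sides of it were optimised once, at B3LYP-D3(BJ)/def2-SVP; the other levels enter as single points on those structures. How high is the barrier of this step, and what does the choice of level do to that number?

One convention applies throughout: the level is B3LYP-D3(BJ)/def2-SVP in the gas phase and the energies are given in electronic energy, unless something else is named; a barrier is counted from the minimum at the reactant end of the path.

The shifts are taken before the barriers. The geometry's own level contains a dispersion term, and at B3LYP-D3(BJ)/def2-SVP, in electronic energy, the D3(BJ) dispersion term moves the barrier, counted from the minimum at the reactant end of the path, by 0.5 kcal/mol, which counts as about the same. The remaining level differs in both its other parts, and set against B3LYP-D3(BJ)/def2-SVP, M06-2X/def2-TZVP//B3LYP-D3(BJ)/def2-SVP moves the barrier, counted from the minimum at the reactant end of the path, by 0.9 kcal/mol, which counts as about the same, both in electronic energy in the gas phase.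

The barriers themselves come next: keeping the structures of the saddle point and of the minima on both sides as B3LYP-D3(BJ)/def2-SVP gave them, the barrier in electronic energy above the minimum at the reactant end of the path in the gas phase is 82.9 kcal/mol at B3LYP-D3(BJ)/def2-SVP, 82.4 kcal/mol at B3LYP/def2-SVP and 82.0 kcal/mol at M06-2X/def2-TZVP.

What does the step cost between its two end points? With the dispersion term left out, the calculation gives a reaction energy of 65.0 kcal/mol in electronic energy between the minima at the two ends of the path at B3LYP/def2-SVP//B3LYP-D3(BJ)/def2-SVP in the gas phase. The level of the geometry yields a reaction energy of 66.0 kcal/mol in electronic energy between the minima at the two ends of the path at B3LYP-D3(BJ)/def2-SVP in the gas phase. For the third level the result is a reaction energy of 56.8 kcal/mol in electronic energy between the minima at the two ends of the path at M06-2X/def2-TZVP//B3LYP-D3(BJ)/def2-SVP in the gas phase.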